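What has to happen to the bonds in `CO[C+]([CH:2]=[CH2:5])[C:4](Cl)=[CH2:3]>>COC1=[C:4](Cl)[CH2:3][CH2:5][CH+:2]1`, and how high is the barrier for it?

Start with the bonds. One bond has to be made, C5-C3, between the two methylene ends of the cation. Two double bonds are given up in the same step: C5-C2 drops to a single bond, and C4-C3 drops to a single bond. As drawn, from left to right, this step is a 4 pi electrocyclic ring closure of a pentadienyl cation.

Now take the reactant piece by piece. Its skeleton is an open chain of five carbons, in the order C5, C2, the unlabelled central carbon, C4, C3. The central carbon bears the formal positive charge and the methoxy group, and it carries no hydrogen. C2 carries one hydrogen and is double-bonded to C5, a terminal methylene carbon. On the other side, C4 carries the chlorine and no hydrogen, and it is double-bonded to C3, the other terminal methylene carbon. One arm of the cation is thus a plain vinyl group, and the other is a vinyl group with chlorine on its inner carbon. The chlorine and the methoxy group both stand on inner atoms of the chain, and neither of the two atoms that join carries either of them. No hydrogen moves and no atom leaves: the same atoms stand on both sides, and the ion keeps its single positive charge.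

Joining C5 to C3 closes a five-membered ring of C5, C3, C4, the formerly central carbon and C2. The carbon with the methoxy group now has a double bond to C4, which keeps the chlorine, and C2, with its one hydrogen, now bears the formal positive charge as drawn.

Electronic energies in the gas phase, barriers from the reactant at its lowest located minimum; both levels on geometries from B3LYP-D3(BJ)/def2-SVP. This step's barrier is 14.5 kcal/mol at B3LYP/def2-SVP and 14.6 kcal/mol at B3LYP-D3(BJ)/def2-SVP: it moves by +0.1 kcal/mol. The 188 steps of its class computed alike show -1.3 kcal/mol in the median for that change, eight of ten between -2.4 kcal/mol and -0.2 kcal/mol: this step lies over the upper end of that span. For a next step of this class computed alike: add the class's median to the barrier at B3LYP/def2-SVP and allow for 1.1 kcal/mol: in eight of ten or more of these steps the sum lay that near the barrier at B3LYP-D3(BJ)/def2-SVP. For this step the sum is 13.2 kcal/mol and the barrier at B3LYP-D3(BJ)/def2-SVP 14.6 kcal/mol: 1.4 kcal/mol apart, outside the allowance; with nothing added the two barriers lie 0.1 kcal/mol apart; this step is itself among the 188 steps counted.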